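Let us start with what was on the board for the forecaster: the two structures, the bonds that change, the level, the medium and the question asked. Energies, lengths and bond orders from the calculation stayed hidden from it. So we write the reaction up as it stood: `C1CC1[N+:2](=[CH2:9])[O-:6].C[C:3]#[C:7]c1ccc(Br)cc1>>C[C:3]1=[C:7](c2ccc(Br)cc2)[O:6][N:2](C2CC2)[CH2:9]1`.

The step drawn here, read from left to right, is a 1,3-dipolar cycloaddition of a nitrone to an alkyne.

Partner A is `[CH2:9]=[N+:2]([O-:6])C1CC1`, which bears N2, O6 and C9, and partner B is `C[C:3]#[C:7]c1ccc(Br)cc1`, which bears C3 and C7.

Let us read the drawing together. In partner A, N2 carries the cyclopropyl group and a formal positive charge. It is double-bonded to the methylene end C9 and single-bonded to O6, which carries the formal negative charge. In partner B, C3 and C7 share a triple bond; C3 bears the methyl group and C7 bears the bromophenyl ring. Two bonds form, C9-C3 and O6-C7. C9-N2 drops to a single bond, and C3-C7 drops to a double bond. The product is a ring of five atoms, with C3, C7, O6, N2 and C9 in order around it, and the cyclopropyl group stays on N2.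

What would somebody make of this drawing with no computer at hand? The forecaster reasoned that the barrier would depend on an alkyne with no activation and a substituent at each end. It judged that the cyclopropyl group on nitrogen would add a little to the cost. It reasoned that counting from a complex of the two partners would raise the apparent barrier as well.

Then the geometry. The forecaster mistook C9 for the more nucleophilic end of the dipole, which in a nitrone is the oxygen. It expected the carbon-carbon bond to be the shorter of the two forming bonds at the saddle point, and the carbon-oxygen bond should be the longer.

Last, the look of the transition state. The forecaster argued that trading a triple bond for a double bond and two new single bonds would make the step clearly exothermic. It reasoned that the forming bonds would still stand well above their final lengths at the saddle point. The forecaster concluded that the transition state would be early.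

Now we turn to the calculation, and the path has a single stage. How high is the climb? We need the convention for that: unless something else is named, barriers are counted from the complex of the two partners and given in electronic energy, in the gas phase, at ωB97M-V/def2-TZVP//B3LYP-D3(BJ)/def2-SVP. With that on the board, the calculation gives a barrier of 20.6 kcal/mol at ωB97M-V/def2-TZVP//B3LYP-D3(BJ)/def2-SVP in the gas phase, in electronic energy, above the complex of the two partners. The blind forecast of 19.0 kcal/mol for the barrier in electronic energy above the complex of the two partners at ωB97M-V/def2-TZVP//B3LYP-D3(BJ)/def2-SVP in the gas phase lies 1.6 kcal/mol under the calculated value and counts as a hit. The whole step comes to a -40.2 kcal/mol reaction energy at ωB97M-V/def2-TZVP//B3LYP-D3(BJ)/def2-SVP in the gas phase, in electronic energy, between the minima at the two ends of the path.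

Next we take the saddle point, one forming bond at a time. The optimised structure has C9-C3 at 2.08 Å at the transition state. The forecast of 2.15 Å for C9-C3 is 0.07 Å longer than the calculated value and counts as a hit. In the finished ring we find C9-C3 at 1.51 Å at the product end of the path. We go on to the oxygen end, where the saddle point shows O6-C7 at 2.27 Å at the transition state. The forecast of 2.35 Å for O6-C7 is 0.08 Å longer than the calculated value and counts as a hit. The same ring has O6-C7 at 1.38 Å at the product end of the path.

Lengths are one ruler, and we want a second: bond orders are Wiberg bond orders in the IAO basis and charges are IAO charges, at B3LYP-D3(BJ)/def2-SVP. Among the bonds inherited from the partners we read C9-N2 with a bond order of 1.35 at the transition state, C3-C7 with a bond order of 2.36 and N2-O6 with a bond order of 1.25. And what passes between the two molecules? Here partner A has given up 0.03 e of charge at the transition state, and partner B has taken up 0.03 e of charge at the transition state.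

Then come the two new bonds. On the board we write that the bond order of C9-C3 at the transition state, 0.40, is larger than that of O6-C7, 0.24. C9-C3 has covered 40% of the way to its product bond order at the transition state, and O6-C7 has covered 24% of the way to its product bond order. On average the two forming bonds stand at 32% of their change in bond order. The blind forecast that the transition state would be early holds: the saddle point is early.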